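On seeing `C=[C:4](/[N:9]=[CH:3]\C)[N:5](C)C` and its ring-closed product `[CH2-][C:4]1=[N:9][C@@H:3](C)[N+:5]1(C)C`, the forecaster pictured the lone pair of the dimethylamino nitrogen N5 reaching across to the imine carbon C3. As drawn, the N5-C3 bond forms and closes a ring of four atoms made of C4, N9, C3 and N5. No bond of the starting structure is lost. In the product N5 carries four substituents and a formal positive charge, and the exocyclic methylene carbon attached to C4 carries the formal negative charge.

The forecaster reasoned that a ring of four atoms would be costly to close. It reasoned that the lone pair of N5 would have to give up its delocalization into the neighbouring double bond. The forecaster argued that the separated charges of the product would find nothing around them to stabilize them, so that the step should be strongly uphill. From these three costs the barrier was expected to be high. The forecaster inferred that a strongly uphill step should have a late transition state, and that the new bond should already be formed to a large extent there. The length of the forming bond at the saddle point was therefore expected to lie only slightly above its final value.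

The calculation can now be followed along the same line, starting with the geometry. In it the path has a single stage, and the reacting atoms form a ring of four atoms at the transition state. The saddle point shows N5-C3 measuring 1.91 Å at the transition state, and the closed ring has N5-C3 measuring 1.58 Å at the product end of the path. For the electronic description, the charges are IAO charges and the bond orders are of Wiberg's kind, in the IAO basis, at B3LYP-D3(BJ)/def2-SVP. The calculation gives N5-C3 with a bond order of 0.52 at the transition state, and N5-C3 has covered 62% of the way to its product bond order. The other ring bonds appear as C4-N9 with a bond order of 1.29, N5-C4 with a bond order of 0.89 and C3-N9 with a bond order of 1.30. The attacking nitrogen goes from a charge of -0.18 e on N5 at the reactant end of the path to a charge of -0.10 e on N5 at the transition state. The carbon under attack goes from a charge of 0.06 e on C3 at the reactant end of the path to a charge of 0.19 e on C3 at the transition state.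

The question of cost comes next. For the convention, energies are given in electronic energy at ωB97M-V/def2-TZVP//B3LYP-D3(BJ)/def2-SVP in the gas phase, unless something else is named, and a barrier is counted from the minimum at the reactant end of the path. The calculation gives a reaction energy of 36.4 kcal/mol in electronic energy between the minima at the two ends of the path at ωB97M-V/def2-TZVP//B3LYP-D3(BJ)/def2-SVP in the gas phase. For the climb to the saddle point it gives a barrier of 46.4 kcal/mol in electronic energy above the minimum at the reactant end of the path at ωB97M-V/def2-TZVP//B3LYP-D3(BJ)/def2-SVP in the gas phase.

The items of the forecast can then be taken one at a time. On the position of the transition state: the blind forecast that the transition state would be late holds: the transition state is late. On the length of the forming bond: the blind forecast of 1.80 Å for N5-C3 at the transition state came out 0.11 Å too short, which counts as a hit. On the barrier: the blind forecast of 38.0 kcal/mol for the barrier in electronic energy above the minimum at the reactant end of the path at ωB97M-V/def2-TZVP//B3LYP-D3(BJ)/def2-SVP in the gas phase came out 8.4 kcal/mol too low.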